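Let us start with what is drawn on the board. One partner is the amide `C[C:5]([NH2:9])=[O:3]`: its carbonyl carbon C5 carries a methyl group, the oxygen O3 and the amino group N9. The other partner is the amine `C=[C:1](C)[CH2:7][NH2:4]`: C1 is the inner carbon of the alkene, it bears a methyl group and a terminal methylene, and it is joined to the methylene C7, which in turn carries N4 with the hydrogen H4. With labels the whole step is `C[C:5](=[O:3])[NH2:9].C=[C:1](C)[CH2:7][NH2:4]>>[NH:4]=[CH2:7].C=[C:1](C)[C:5](C)([OH:3])[NH2:9]`.

Which bonds have to change? C1-C5 forms and H4-O3 forms. C7-C1 breaks and N4-H4 breaks. C7-N4 rises to a double bond, and C5-O3 drops to a single bond. The terminal methylene remains doubly bonded to C1 on both sides of the arrow. Six of the named atoms, O3, C5, C1, C7, N4 and H4, close a ring at the transition state, and N9 stands outside that ring.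

What would one say from the structures alone? The forecaster reasoned that the carbon-carbon bond to be cut has nothing to weaken it. It reasoned that the amine hydrogen has next to no acidity, so the hydrogen transfer could not go in front. The forecaster judged the amide carbonyl a poor electrophile and expected the alkene to give weak help at its substituted carbon. A costly climb was therefore expected. For the sequence, the forecaster argued that the new carbon-carbon contact would have to develop first, so that the oxygen could become basic enough to take the hydrogen. The forecaster pictured a late transition state, with the new carbon-carbon bond largely made and the hydrogen in transit. The cleavage and the imine were expected to finish beyond the top, so the forecaster concluded that the path would run in two stages through one saddle.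

Now we walk along the computed path. Two conventions come in here: unless something else is named, an energy here is an electronic energy at B3LYP-D3(BJ)/def2-SVP in the gas phase, and a barrier is counted from the complex of the two partners; and by bond order is meant the Wiberg bond order in the IAO basis, by charge the IAO charge.

We go to the top of the profile and look at the four bonds of the ring that form or break. In the calculation, 51% into the stretch of the path in which the bonds change, the electronic energy at B3LYP-D3(BJ)/def2-SVP in the gas phase stands at 76.5 kcal/mol above the complex of the two partners; C1-C5 is 1.86 Å long (bond order 0.58), H4-O3 is 1.51 Å long (0.20), C7-C1 is 2.02 Å long (0.44), N4-H4 is 1.08 Å long (0.70). Where does the saddle point itself sit? The transition state lies at 53% of the stretch of the path in which the bonds change. As to its position, the blind forecast that the transition state would be late does not hold: judged by how far the bond changes have come, the transition state is central.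

How high is that top? The path's own level yields a barrier in electronic energy above the complex of the two partners at B3LYP-D3(BJ)/def2-SVP in the gas phase that comes to 76.5 kcal/mol. A single-point energy on the same geometry gives a barrier in electronic energy above the complex of the two partners at ωB97M-V/def2-TZVP//B3LYP-D3(BJ)/def2-SVP in the gas phase that comes to 81.2 kcal/mol. On the height, the blind forecast of 42.0 kcal/mol for the barrier in electronic energy above the complex of the two partners at B3LYP-D3(BJ)/def2-SVP in the gas phase lies 34.5 kcal/mol under the calculated value.

Next we ask what the hydrogen is doing relative to the carbon skeleton. C1-C5 is half changed at 44% of the stretch of the path in which the bonds change, and H4-O3 is half changed at 66% of that stretch. The blind forecast that C1-C5 would change before H4-O3 along the path holds: along the path C1-C5 changes before H4-O3. What about the two bonds that H4 takes part in? Along the path N4-H4 and H4-O3 change together. Along the path C7-C1 changes before N4-H4.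

Beyond the top, the place to look is H4 between N4 and O3, and the distance from C7 to C1. There 76% into the stretch of the path in which the bonds change, the electronic energy at B3LYP-D3(BJ)/def2-SVP in the gas phase stands at 61.1 kcal/mol above the complex of the two partners; C1-C5 is 1.68 Å long (bond order 0.85), H4-O3 is 1.01 Å long (0.64), C7-C1 is 2.21 Å long (0.15), N4-H4 is 1.48 Å long (0.24).

What remains is the shape of the path as a whole: the blind forecast that the path would run in two stages does not hold: the path has a single stage.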